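Four reactions share one partner and differ in the other, and the cyclobutyl member can stand for the drawing of all of them: `CC[N+:8](=[CH2:3])[O-:2].C[C:5]#[C:6]C1CCC1>>CC[N:8]1[CH2:3][C:5](C)=[C:6](C2CCC2)[O:2]1`. In the common partner, `CC[N+:8](=[CH2:3])[O-:2]`, N8 carries an ethyl group and a formal positive charge, O2 sits on N8 with a formal negative charge, and C3 is a methylene end doubly bound to N8. In the second partner of this member, `C[C:5]#[C:6]C1CCC1`, a triple bond joins C5 and C6; C5 carries a methyl group and C6 the cyclobutyl group. The second partners of the other members keep the methyl group on C5 and differ only in the group on C6: `CC#CCOC(C)=O` for the acetoxymethyl member, `CC#CC(C)C` for the isopropyl member and `CC#CC1OCCO1` for the 1,3-dioxolan-2-yl member.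

The bond changes as drawn are common to all four. Two bonds form, C3-C5 and O2-C6. C3-N8 drops to a single bond, and C5-C6 stands as a double bond in the product. The reacting atoms form a ring of five atoms at the transition state in each member. The product of the cyclobutyl member, `CC[N:8]1[CH2:3][C:5](C)=[C:6](C2CCC2)[O:2]1`, holds O2, N8, C3, C5 and C6 in one ring, and the formal charges of the common partner are gone from the drawing.

The variation therefore sits directly on a reacting atom: the group that differs is bound to C6, the carbon that takes up O2, while the methyl group stands on C5, the carbon that takes up C3. Read from the drawings, the groups fall into two pairs. The cyclobutyl and isopropyl groups hold only carbon and hydrogen, and in each of them the atom bound to C6 is a carbon with two further carbon neighbours. The acetoxymethyl and 1,3-dioxolan-2-yl groups hold oxygen. In the acetoxymethyl group a methylene carbon stands on C6 and carries the ester oxygen; in the 1,3-dioxolan-2-yl group the ring carbon bound to C6 carries both ring oxygens. A second grouping cuts across the first: three of the groups reach C6 through a carbon with two neighbours besides C6, and the acetoxymethyl group reaches it through a carbon with one.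

Three questions stay open at this stage. How high is the barrier in each member? Does the group on C6 alter the energy of the whole reaction? And what do the four transition states look like, side by side?

The energies need a convention, and one serves throughout: unless the sentence names something else, read every energy as electronic energy at ωB97M-V/def2-TZVP on geometries from B3LYP-D3(BJ)/def2-SVP in the gas phase and every barrier as measured from the complex of the two partners. Start with one member from each pair. In the calculation, the barrier in electronic energy above the complex of the two partners at ωB97M-V/def2-TZVP//B3LYP-D3(BJ)/def2-SVP in the gas phase for the cyclobutyl member, 19.4 kcal/mol, and that for the acetoxymethyl member, 18.8 kcal/mol, are about the same. The other two members form the second comparison: the barrier in electronic energy above the complex of the two partners at ωB97M-V/def2-TZVP//B3LYP-D3(BJ)/def2-SVP in the gas phase for the isopropyl member, 20.2 kcal/mol, is higher than that for the 1,3-dioxolan-2-yl member, 18.4 kcal/mol. The computed barriers cover a range of 1.8 kcal/mol between the lowest and the highest value of the barrier in electronic energy above the complex of the two partners at ωB97M-V/def2-TZVP//B3LYP-D3(BJ)/def2-SVP in the gas phase in the series.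

Which other quantity changes from member to member along with the barrier? Take the reaction energy. The calculation arranges the members in rising order of the reaction energy in electronic energy between the minima at the two ends of the path at ωB97M-V/def2-TZVP//B3LYP-D3(BJ)/def2-SVP in the gas phase: the 1,3-dioxolan-2-yl member, -44.6 kcal/mol; the cyclobutyl member, -43.4 kcal/mol, and the acetoxymethyl member, -43.0 kcal/mol, about the same; the isopropyl member, -41.5 kcal/mol.

Now the geometry of the saddle point, beginning with the forming bond on the carbon that bears the varied group. The optimised structures place O2-C6 in rising order of the length of O2-C6 at the transition state: the 1,3-dioxolan-2-yl member, 2.11 Å, and the acetoxymethyl member, 2.13 Å, about the same; the isopropyl member, 2.17 Å, and the cyclobutyl member, 2.19 Å, about the same.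

What of the other forming bond, on the carbon with the methyl group? The saddle points show C3-C5 at 2.15 Å at the transition state of the cyclobutyl member and C3-C5 at 2.15 Å at the transition state of the acetoxymethyl member. In the remaining pair the computed distances are C3-C5 at 2.15 Å at the transition state of the isopropyl member and C3-C5 at 2.18 Å at the transition state of the 1,3-dioxolan-2-yl member.

Distances give no direct account of how far bonding has gone, and for that a second measure comes in: by bond order is meant the Wiberg bond order in the IAO basis, at B3LYP-D3(BJ)/def2-SVP. Where on the path do these structures stand? The transition state is early in all four members. Put in terms of bond order, the two forming bonds have made 31% of their change in bond order on average at the transition state of the cyclobutyl member, and the two forming bonds have made 32% of their change in bond order on average at the transition state of the acetoxymethyl member. For the remaining pair, the two forming bonds have made 32% of their change in bond order on average at the transition state of the isopropyl member, and the two forming bonds have made 32% of their change in bond order on average at the transition state of the 1,3-dioxolan-2-yl member.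

How evenly do the two forming bonds change in each member? The calculation assigns a synchronicity of 0.86 at the transition state of the cyclobutyl member and a synchronicity of 0.88 at the transition state of the acetoxymethyl member. The last two values are a synchronicity of 0.88 at the transition state of the isopropyl member and a synchronicity of 0.91 at the transition state of the 1,3-dioxolan-2-yl member.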